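`C[C@]1([N+](=O)[O-])C[C@H:2]2[CH:9]=[N:7][C@@H:4]1[N:3]=[N:8]2`

Student: What does it take for this bicycle to give up its dinitrogen?

Tutor: Let us begin with the bonds. C2-N8 and N3-C4 are the two that have to break in `C[C@]1([N+](=O)[O-])C[C@H:2]2[CH:9]=[N:7][C@@H:4]1[N:3]=[N:8]2>>C[C@]1([N+](=O)[O-])C[CH:2]=[CH:9][N:7]=[CH:4]1.[N:8]#[N:3]`. On the other side of the ledger, no bond is drawn as forming between atoms that start apart.

Read the left side slowly. C2 and C4 are the bridgeheads, each carrying one hydrogen, and three bridges of two atoms each run between them. One bridge is N8 and N3, joined to each other by a double bond, with N8 on C2 and N3 on C4. The second is C9 and N7, also joined by a double bond, with C9 on C2 and N7 on C4. The third is a methylene group on C2 and, bonded to C4, the carbon that carries a methyl group and a nitro group.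

Now the right side. Dinitrogen leaves as a molecule of its own. What stays behind, `C[C@@]1([N+](=O)[O-])[CH:4]=[N:7][CH:9]=[CH:2]C1`, is one six-membered ring with a single nitrogen in it, and the methyl and nitro groups stay on their carbon. Around that ring, C2-C9 rises to a double bond, C4-N7 rises to a double bond, and N7-C9 drops to a single bond. N8-N3 becomes the triple bond of dinitrogen.

The step drawn here, read from left to right, is a retro-Diels-Alder loss of dinitrogen from the bicyclic adduct of an azine and an alkene.

What the drawing leaves open is the height of the barrier and the place of the transition state. For what comes next, the level is B3LYP-D3(BJ)/def2-SVP in the gas phase and the energies are given in electronic energy, unless something else is named; a barrier is counted from the minimum at the reactant end of the path. Bond orders are Wiberg bond orders in the IAO basis. Along the path the bonds change in one stage.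

Where on the path does the transition state lie? The transition state lies at 26% of the stretch of the path in which the bonds change.

Now look at C2-N8 and N3-C4. 25% into the stretch of the path in which the bonds change, the electronic energy at B3LYP-D3(BJ)/def2-SVP in the gas phase stands at 7.2 kcal/mol above the minimum at the reactant end of the path; C2-N8 is 1.84 Å long (bond order 0.58), N3-C4 is 1.79 Å long (0.61).

How high is the barrier? The path has a barrier in electronic energy above the minimum at the reactant end of the path at B3LYP-D3(BJ)/def2-SVP in the gas phase that comes to 7.3 kcal/mol. Beside it stands a barrier in electronic energy above the minimum at the reactant end of the path at ωB97M-V/def2-TZVP//B3LYP-D3(BJ)/def2-SVP in the gas phase that comes to 10.9 kcal/mol.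

How far have the bonds come at the transition state? Judged by how far the bond changes have come at the transition state, 38% on average (under 40% early, over 60% late), the transition state is early; the per cent of the stretch says where it lies on the way, which is another measure.

Then look again at C2-N8 and N3-C4. 96% into the stretch of the path in which the bonds change, the electronic energy at B3LYP-D3(BJ)/def2-SVP in the gas phase stands at 20.6 kcal/mol below the minimum at the reactant end of the path; C2-N8 is 2.57 Å long (bond order 0.05), N3-C4 is 2.44 Å long (0.06). The point at 96% of that stretch is not the path's end: its energy stands 13.6 kcal/mol above the minimum at the product end of the path. The step has a reaction energy in electronic energy between the minima at the two ends of the path at B3LYP-D3(BJ)/def2-SVP in the gas phase that comes to -34.2 kcal/mol.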